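At the reactant end of the path stands `C[c:7]1[n:4][cH:6][n:8](N)[cH:2]1`, a five-membered ring in which N8 carries an amino group and C7 carries a methyl group. Going round the ring, C7 is bonded to N4, N4 to C6, C6 to N8, N8 to C2, and C2 back to C7. N8 and C7 are therefore not bonded to each other; both are neighbours of C2. The product is `C[C@@:7]12[N:4]=[CH:6][N@+:8]1(N)[CH-:2]2`. In it N8 and C7 are joined, so that a three-membered ring of N8, C7 and C2 shares an edge with a four-membered ring of C7, N4, C6 and N8. As drawn, N8 now bears a positive formal charge, C2 bears a negative formal charge, and C6 and N4 are linked by a localised double bond.

Only one bond is new as drawn: N8-C7 forms. No bond of the drawing is broken. The remaining ring bonds at C7, C2 and N4 are redistributed between the delocalised drawing of the reactant and the localised drawing of the product, and the discussion here is confined to the new bond, for which values along the path are available. The reacting atoms form a ring of three atoms at the transition state.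

Three questions are open. How high is the barrier for closing this cross-ring bond? Where on the path does the transition state lie? And how far has N8-C7 come at the two ends of the stretch in which the bonds change?

Two conventions are needed for what comes next. The first concerns the bonding measure: by bond order is meant the Wiberg bond order in the IAO basis. The second concerns the energies: what follows is electronic energy at B3LYP-D3(BJ)/def2-SVP in the gas phase wherever nothing else is named, with each barrier counted from the minimum at the reactant end of the path.

The place to look near the start of the stretch is the separation of N8 and C7 across C2. In the calculation, at 5% of the stretch of the path in which the bonds change the electronic energy at B3LYP-D3(BJ)/def2-SVP in the gas phase is 120.4 kcal/mol above the minimum at the reactant end of the path, with N8-C7 at 2.06 Å (bond order 0.12).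

The next thing to look for is the top of the profile. On its location, the transition state comes at 45% of the stretch of the path in which the bonds change. The computed profile at that place shows that at 45% of the stretch of the path in which the bonds change the electronic energy at B3LYP-D3(BJ)/def2-SVP in the gas phase is 128.7 kcal/mol above the minimum at the reactant end of the path, with N8-C7 at 1.90 Å (bond order 0.45). As a classification, judged by how far the bond changes have come, the transition state is central. For the new bond itself, N8-C7 reaches half of its change at 40% of the stretch of the path in which the bonds change. As to the form of the profile, the path runs in one stage.

The height of the saddle point on the path's own surface is a 128.7 kcal/mol barrier in electronic energy above the minimum at the reactant end of the path at B3LYP-D3(BJ)/def2-SVP in the gas phase. A single-point evaluation on the same geometries yields a 124.5 kcal/mol barrier in electronic energy above the minimum at the reactant end of the path at ωB97M-V/def2-TZVP//B3LYP-D3(BJ)/def2-SVP in the gas phase.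

What remains is the product side, where the matter of interest is the state of N8-C7 and the energy of the bicyclic framework close to the end of the stretch. The calculation places a point there: at 93% of the stretch of the path in which the bonds change the electronic energy at B3LYP-D3(BJ)/def2-SVP in the gas phase is 124.8 kcal/mol above the minimum at the reactant end of the path, with N8-C7 at 1.63 Å (bond order 0.70).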